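In the reaction as drawn, `COC(=O)[C@@H]1[C@@H](C(C)=O)[C@@H:1]2[N:4]=[N:6][C@H:3]1[CH:2]=[N:5]2>>COC(=O)[C@@H]1[C@@H](C(C)=O)[CH:1]=[N:5][CH:2]=[CH:3]1.[N:6]#[N:4]`, the acetyl group sits on the ring carbon bonded to C1, and the methyl ester group sits on the ring carbon bonded to C3. As drawn, from left to right, this step is a retro-Diels-Alder loss of dinitrogen from the bicyclic adduct of an azine and an alkene.

Each of these two substituted carbons bears one hydrogen and is drawn as a stereocentre. C1 and C3, the bridgehead carbons of the reactant `COC(=O)[C@@H]1[C@@H](C(C)=O)[C@H:1]2[N:5]=[CH:2][C@@H:3]1[N:6]=[N:4]2`, also bear one hydrogen each. Three bridges of two atoms link them. One is the nitrogen pair N4 and N6, joined by a double bond, with N4 on C1 and N6 on C3. The second is C2 and N5, also joined by a double bond, with C2 on C3 and N5 on C1. The third is the pair of carbons that carry the acetyl and ester groups. C2 bears one hydrogen, and N5 bears none.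

The product side holds two molecules, and all the species are drawn neutral. One is dinitrogen, `[N:6]#[N:4]`, made of N4 and N6. The other, `COC(=O)[C@H]1C=CN=C[C@@H]1C(C)=O`, has a six-membered ring of five carbons and one nitrogen.

Two bonds break: C3-N6 and N4-C1. No bond forms between atoms that are unbonded in the reactant. N6-N4 rises to a triple bond. C3-C2 rises to a double bond, C1-N5 rises to a double bond, and N5-C2 drops to a single bond.

Both levels are run on one set of geometries, from B3LYP-D3(BJ)/def2-SVP; the energies are electronic, in the gas phase; a reaction energy is the difference between the separate, relaxed molecules of the two sides. This step's reaction energy reads -29.6 kcal/mol at B3LYP-D3(BJ)/def2-SVP and -35.8 kcal/mol at B3LYP-D3(BJ)/def2-TZVP, a shift of -6.2 kcal/mol. Within the class, over 538 counted steps, the median shift is -5.9 kcal/mol and eight of ten fall between -6.4 kcal/mol and -5.3 kcal/mol; this step is among those counted and lies inside that span. For a further step in this class, its reaction energy at B3LYP-D3(BJ)/def2-SVP less 5.9 kcal/mol stands for the one at B3LYP-D3(BJ)/def2-TZVP, give or take 0.6 kcal/mol (how far the span above reaches from its median); it is the shift's spread that the margin measures: how near either level comes to the true value is another matter. Applied to this step, the rule turns -29.6 kcal/mol into -35.5 kcal/mol (less 5.9 kcal/mol); the value computed at B3LYP-D3(BJ)/def2-TZVP is -35.8 kcal/mol; the difference, 0.3 kcal/mol, is inside the margin.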